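The diene `[CH2:9]=[CH:3]/[CH:4]=[CH:1]/F` carries a fluorine on C1, one end of its four-carbon chain; the other end, C9, is an unsubstituted methylene carbon. In between stand C4 and C3. The partner `O=C1C=CC(=O)[C:5](Cl)=[CH:8]1` is a six-membered ring with two carbonyl groups. One of its ring double bonds, C8-C5, bears a chlorine on C5 and a hydrogen on C8, and each of these two carbons sits next to a carbonyl carbon.

Which bonds have to change to reach `O=C1C=CC(=O)[C@@:5]2(Cl)[C@@H:8]1[CH2:9][CH:3]=[CH:4][C@@H:1]2F`? Two new bonds are needed: C9-C8 forms and C1-C5 forms. Inside the diene, C9-C3 drops to a single bond, C4-C1 drops to a single bond, and C3-C4 rises to a double bond. In the quinone ring, C8-C5 drops to a single bond. The fluorinated carbon thus ends up bonded to the chlorinated one, and the product holds a new six-membered ring joined to the old one along C8-C5.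

What does the saddle point look like? In the optimised structure the reacting atoms form a ring of six atoms, and the approach is exo. That structure, and the minima on both sides of it, were located at B3LYP-D3(BJ)/def2-SVP; every other level enters as a single point on these geometries.

How high is the barrier, and how does its value depend on the level that is named with it? A convention is needed before any value is given: energies are given in electronic energy at B3LYP-D3(BJ)/def2-SVP in the gas phase, unless something else is named, and a barrier is counted from the separated molecules.

With that settled, the barriers can be set side by side: on the geometries optimised at B3LYP-D3(BJ)/def2-SVP, the saddle point's and those of the minima on both sides, the barrier in electronic energy above the separated molecules in the gas phase comes to 11.0 kcal/mol at B3LYP-D3(BJ)/def2-SVP, 13.1 kcal/mol at M06-2X/6-31G(d) and 15.4 kcal/mol at ωB97X-D/def2-SVP.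

What does each level give for the reaction energy? The geometry's own level yields a reaction energy in electronic energy between the separate, relaxed molecules of the two sides at B3LYP-D3(BJ)/def2-SVP in the gas phase that comes to -41.6 kcal/mol. The next level in the series yields a reaction energy in electronic energy between the separate, relaxed molecules of the two sides at M06-2X/6-31G(d)//B3LYP-D3(BJ)/def2-SVP in the gas phase that comes to -46.9 kcal/mol. The third has a reaction energy in electronic energy between the separate, relaxed molecules of the two sides at ωB97X-D/def2-SVP//B3LYP-D3(BJ)/def2-SVP in the gas phase that comes to -48.9 kcal/mol.

How large is each shift of the barrier against the geometry's own level? Going from B3LYP-D3(BJ)/def2-SVP to M06-2X/6-31G(d)//B3LYP-D3(BJ)/def2-SVP, in electronic energy in the gas phase, raises the barrier, counted from the separated molecules, by 2.1 kcal/mol. Going from B3LYP-D3(BJ)/def2-SVP to ωB97X-D/def2-SVP//B3LYP-D3(BJ)/def2-SVP, in electronic energy in the gas phase, raises the barrier, counted from the separated molecules, by 4.3 kcal/mol.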